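`C[Se:1]CC#N.C1CC1[C:6](=[O:3])[O:7][OH:8]`

Two bonds have to form, Se1-O8 and H8-O3, and two have to break, O8-H8 and O8-O7, in the reaction `C[Se:1]CC#N.C1CC1[C:6](=[O:3])[O:7][OH:8]>>C[Se@:1](CC#N)=[O:8].C1CC1[C:6]([OH:3])=[O:7]`. The step drawn here, read from left to right, is an oxidation of a selenide to the selenoxide by a peracid.

On the left, Se1 carries a methyl group and a methylene that bears the cyano group. The peracid has a three-membered carbon ring on C6. C6 also carries O3 as its carbonyl oxygen and O7 as a single-bonded oxygen. O7 is joined to O8, and O8 holds H8. On the right, O8 sits on Se1 as the selenoxide oxygen, and H8 has gone over to O3. That leaves a carboxylic acid on the ring, with O7 as its carbonyl oxygen. So C6-O3 drops to a single bond and O7-C6 rises to a double bond. O8 is the oxygen that changes partners: it leaves O7 and H8 and ends on Se1. The methyl group and the methylene stay on Se1 on both sides, and O3 and O7 both stay on C6. The three-membered ring and the cyano group are drawn the same on both sides.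

Some housekeeping for the numbers. Unless something else is named, barriers are counted from the complex of the two partners and given in electronic energy, in the gas phase, at B3LYP-D3(BJ)/def2-SVP. By bond order is meant the Wiberg bond order in the IAO basis.

The atoms to watch are Se1, O8, O7, H8 and O3. Once 2% of the stretch of the path in which the bonds change lies behind, the electronic energy at B3LYP-D3(BJ)/def2-SVP in the gas phase has come to 6.5 kcal/mol above the complex of the two partners; Se1-O8 measures 2.61 Å (bond order 0.08), H8-O3 measures 1.77 Å (0.09), O8-H8 measures 0.99 Å (0.75), O8-O7 measures 1.47 Å (0.90).

Where does the transition state lie? The transition state lies at 45% of the stretch of the path in which the bonds change.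

For anyone planning this step, the height of the climb comes next. How high is the transition state? The climb to it comes out as a 12.5 kcal/mol barrier at B3LYP-D3(BJ)/def2-SVP in the gas phase, in electronic energy, above the complex of the two partners. Beside that stands a 21.3 kcal/mol barrier at ωB97M-V/def2-TZVP//B3LYP-D3(BJ)/def2-SVP in the gas phase, in electronic energy, above the complex of the two partners.

How far have the four bonds moved by then? The four forming and breaking bonds have made 28% of their change in bond order at the transition state, on average: by that measure (under 40% early, over 60% late) it is early; where it lies on the way, in per cent of the stretch, is another measure.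

Do the bonds change together or one after the other? Along the path O8-O7 changes before O8-H8, and along the path H8-O3 lags behind Se1-O8. Along the path H8-O3 and O8-H8 change together. The path has a single stage.

Where on the stretch is each bond half changed? O8-O7 is half changed at 47% of the stretch of the path in which the bonds change, and Se1-O8 is half changed at 58% of that stretch. H8-O3 is half changed at 88% of that stretch, and O8-H8 is half changed at 89% of that stretch.

Now look again at O8, H8 and O3. Once 99% of the stretch of the path in which the bonds change lies behind, the electronic energy at B3LYP-D3(BJ)/def2-SVP in the gas phase has come to 6.5 kcal/mol below the complex of the two partners; Se1-O8 measures 1.81 Å (bond order 1.03), H8-O3 measures 1.05 Å (0.63), O8-H8 measures 1.49 Å (0.23), O8-O7 measures 2.27 Å (0.06).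

At 99% of that stretch the path is not yet at its end: the energy there lies 32.5 kcal/mol above the minimum at the product end of the path. For the step as drawn, the calculation gives a -39.0 kcal/mol reaction energy at B3LYP-D3(BJ)/def2-SVP in the gas phase, in electronic energy, between the minima at the two ends of the path.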